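Begin with the groups at the reacting atoms, read straight off the drawing: `CC(C)O[C:10](=[O:9])[CH:8]=[C:5]=[O:3].C[C:4]#[CH:6]>>CC(C)O[c:10]1[o:9][cH:6][c:4](C)[c:5](=[O:3])[cH:8]1`. As drawn, from left to right, this step is a [4+2] cycloaddition of an alpha-oxoketene with an alkyne to a 4H-pyran-4-one. What are the two molecules on the left? One is an isopropyl ester whose carbonyl carbon C10, carrying the double-bonded O9 and the isopropoxy group, is attached to C8. C8 bears one hydrogen and is doubly bonded to the ketene carbon C5, which holds O3 by a second double bond. The other is propyne: C6 is its terminal carbon and bears a hydrogen, and C4 bears the methyl group. And on the right? The product is one molecule with a six-membered ring containing one oxygen. Its ring atoms run O9, C6, C4, C5, C8, C10, with the methyl group on C4, O3 on C5 as the ring ketone, and the isopropoxy group on C10. Which bonds are new? Two bonds form: O9-C6 joins the carbonyl oxygen to the hydrogen-bearing end of the alkyne, and C5-C4 joins the ketene carbon to its methyl-bearing end. Which are gone? No bond breaks as drawn. The triple bond C6-C4 drops to a double bond, C8-C5 drops to a single bond, O9-C10 drops to a single bond, and C10-C8 rises to a double bond. The energies are electronic, in the gas phase; the geometries come from B3LYP-D3(BJ)/def2-SVP and stay the same at both levels; reaction energies are differences between the separate, relaxed molecules of the two sides. This step's reaction energy is -48.1 kcal/mol at B3LYP-D3(BJ)/def2-SVP and -42.3 kcal/mol at ωB97M-V/def2-TZVP: a shift of +5.8 kcal/mol. Over 277 counted steps of this class, shifts run from +4.5 kcal/mol to +7.2 kcal/mol in eight cases of ten, with a median of +6.0 kcal/mol; this step, one of those counted, lies inside that span. As to a further step of the class, the reaction energy at ωB97M-V/def2-TZVP is estimated as the one at B3LYP-D3(BJ)/def2-SVP plus 6.0 kcal/mol, with a margin of 1.5 kcal/mol, that span's farthest reach from its median; such a margin covers the move from one level to the other and says nothing of the error left at the second. This step by the rule: -48.1 kcal/mol plus 6.0 kcal/mol comes to -42.1 kcal/mol; the value computed at ωB97M-V/def2-TZVP is -42.3 kcal/mol, 0.2 kcal/mol away, inside the margin.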